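You can read the groups straight off the drawing: `c1(=O)c([c:8]ccn1CC(=O)N1CCCC1)N(C(C)=O)C[CH:9]=[CH2:1]>>C1N(CCC1)C(Cn1cc[c:8]2c(N(C[C@@H:9]2[CH2:1])C(=O)C)c1=O)=O`. What sits at the reacting atoms? C8 is a carbon of a pyridone ring and carries the unpaired electron. Its ring neighbour bears a nitrogen, and that nitrogen holds an acetyl group and an allyl group. In the allyl group, C9 is the inner alkene carbon and C1 the terminal methylene. A pyrrolidine amide hangs from the ring nitrogen by a methylene link.

Which bonds change? C9-C8 forms, and C1-C9 becomes single. In the product the unpaired electron sits on C1. In kind, the step is an attack of an aryl radical on an allyl group that makes a five-membered ring.

What would you predict from the structures alone? The forecaster reasoned that an aryl-type radical had no delocalization to lose. It expected an exothermic closure, an early transition state and a low intrinsic barrier. The short tether should add some cost, and freezing the allyl rotations should add some entropy cost too. The forecaster expected the forming bond to be long at the saddle point. The tether should force a somewhat closer approach than an intermolecular addition would.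

So look at the saddle point: how long are the two bonds there? The computed structure has C9-C8 measuring 2.32 Å in the transition structure, alongside C1-C9 measuring 1.35 Å at the saddle point. The reactant has C1-C9 of length 1.32 Å at the path's start. The blind forecast of 2.31 Å for C9-C8 at the transition state is 0.01 Å shorter than the calculated value.

How high is the climb? The source of both geometries and energies is OrbMol v2, which is a neural network potential. Now the convention: the measure is gas-phase free energy (Grimme's treatment of low modes, 1 atm and 298 K), from the reactant-side minimum. The calculation arrives at a 5.8 kcal/mol barrier. The blind guess of 6.5 kcal/mol for the barrier lies 0.7 kcal/mol over the calculated value. The barrier is that of one starting conformer.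

And what does the product look like? Its structure has C9-C8 of length 1.52 Å at the product end, alongside C1-C9 measuring 1.49 Å in the path's last minimum. For the step as a whole, the computation gives a -29.2 kcal/mol reaction energy from start to end of the path. The potential aims to copy ωB97M-V with def2-TZVPD.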